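`O=[CH:4][O:1]N[CH:9]=[O:3]`

Student: When somebody quotes a barrier for this acyl shift, how far does the number depend on the level it was taken at?

Tutor: Begin with the ring of atoms in which the bonds change. At the saddle point the reacting atoms O1, C4, O3 and C9 form a ring of four atoms. Now read the step from the structures. The reactant is `O=[CH:4][O:1]N[CH:9]=[O:3]`. Its formyl carbon C4 is bonded to O1, O1 is bonded to the nitrogen, and the nitrogen carries the second formyl group, in which C9 is doubly bonded to O3. The product is `O=[CH:4][O:3][C@@H:9]1N[O:1]1`. Here the formyl carbon sits on O3, and C9, the nitrogen and O1 make up a three-membered ring.

So four changes are needed. C4-O1 breaks. C4-O3 forms, which hands the formyl group from one oxygen to the other. C9-O1 forms, and this closes the small ring of the product. C9-O3 drops to a single bond.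

The saddle point and the minima on both sides of it were optimised at B3LYP-D3(BJ)/def2-SVP; each further level is a single point on those structures. That leaves three questions. How high is the barrier at each of the levels? What is the reaction energy at each? And by how much does the barrier move against the value at the geometry's own level?

One convention comes ahead of any energy: what follows is electronic energy at B3LYP-D3(BJ)/def2-SVP in the gas phase wherever nothing else is named, with each barrier counted from the minimum at the reactant end of the path.

For the climb from the reactant to the four-membered saddle point the calculation gives the whole series: with the saddle point and the minima on both sides kept as optimised at B3LYP-D3(BJ)/def2-SVP, the barrier in electronic energy above the minimum at the reactant end of the path in the gas phase comes to 67.7 kcal/mol at B3LYP/def2-SVP, 66.3 kcal/mol at M06-2X/def2-TZVP, 63.9 kcal/mol at ωB97M-V/def2-TZVP and 67.5 kcal/mol at B3LYP-D3(BJ)/def2-SVP.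

Now the two ends of the path. At the geometry's own level the calculation gives a reaction energy of 28.5 kcal/mol in electronic energy between the minima at the two ends of the path at B3LYP-D3(BJ)/def2-SVP in the gas phase. With the dispersion term left out it gives a reaction energy of 28.4 kcal/mol in electronic energy between the minima at the two ends of the path at B3LYP/def2-SVP//B3LYP-D3(BJ)/def2-SVP in the gas phase. The next functional gives a reaction energy of 23.5 kcal/mol in electronic energy between the minima at the two ends of the path at M06-2X/def2-TZVP//B3LYP-D3(BJ)/def2-SVP in the gas phase. The remaining one gives a reaction energy of 25.1 kcal/mol in electronic energy between the minima at the two ends of the path at ωB97M-V/def2-TZVP//B3LYP-D3(BJ)/def2-SVP in the gas phase.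

Finally the shifts of the barrier, in the same order of levels. As for the dispersion term, at B3LYP-D3(BJ)/def2-SVP, in electronic energy, the D3(BJ) dispersion term moves the barrier, counted from the minimum at the reactant end of the path, by 0.3 kcal/mol, which counts as about the same. For the second functional, going from B3LYP-D3(BJ)/def2-SVP to M06-2X/def2-TZVP//B3LYP-D3(BJ)/def2-SVP, in electronic energy in the gas phase, lowers the barrier, counted from the minimum at the reactant end of the path, by 1.2 kcal/mol. For the third, going from B3LYP-D3(BJ)/def2-SVP to ωB97M-V/def2-TZVP//B3LYP-D3(BJ)/def2-SVP, in electronic energy in the gas phase, lowers the barrier, counted from the minimum at the reactant end of the path, by 3.6 kcal/mol.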